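Looking at `C[C:8](C)=[CH:9]N.C=[CH:1][NH:3]C>>C=[CH:1][C@@H:9](N)[C:8](C)(C)[NH:3]C`, the forecaster thought of a four-center exchange. Before we follow that thought, we name the players on the board: partner A is `C=[CH:1][NH:3]C`, which bears C1 and N3, and partner B is `C[C:8](C)=[CH:9]N`, which bears C8 and C9. C1 starts on N3 and ends on C9, while N3 ends on C8. So C1-C9 and N3-C8 form, N3-C1 breaks, and C8-C9 drops to a single bond. The vinyl group stays whole on C1, and N3 keeps its methyl group. C8 keeps its two methyl groups, and C9 keeps its amino group. The reacting atoms C1, C9, C8 and N3 make a ring of four atoms at the transition state.

The forecaster judged such a four-center process electronically unfavourable and costly. It reasoned that the nitrogen lone pair would help only in part. It pictured a poor match of polarities, with nucleophilic carbons forced to meet, but it mistook C1 and C9 for the nucleophilic carbons, which in these enamines are C8 and the terminal vinyl carbon. The two methyl groups on C8 should stabilise any cationic character there, and the forecaster mistakenly held that the amino group on C9 should stabilise any anionic character as C9 becomes saturated, though that group is a π donor that stabilises cationic character on its own carbon. The forecaster thought these two groups would lower the cost somewhat. The forecaster inferred a single figure for the barrier from these points.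

The forecaster expected N3-C1 to be stretched past its resting length and still unbroken at the transition state. It expected C1-C9 to stay long, since carbon-carbon bond formation should lag in this exchange. The forecaster concluded that a stretched breaking bond and partly developed forming bonds would make the transition state central.

We leave those expectations on the left of the board and walk over to the optimised structure. The saddle point carries a single imaginary frequency of 478i cm-1, and the path runs in one stage.

The forming carbon-carbon bond has a C1-C9 distance of 1.74 Å at the transition state. The forecast of 2.15 Å for C1-C9 is 0.41 Å longer than the calculated value. The product end of the path then brings a C1-C9 distance of 1.51 Å at the product end of the path.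

Now we look at the breaking bond, which sits at an N3-C1 distance of 1.37 Å at the reactant end of the path and reaches an N3-C1 distance of 1.52 Å at the transition state. The forecast of 1.98 Å for N3-C1 is 0.46 Å longer than the calculated value.

The second forming bond has an N3-C8 distance of 1.96 Å, and the product end brings an N3-C8 distance of 1.47 Å at the product end of the path.

Lengths alone leave us wanting a second measure, so we write its convention down: bond orders are Wiberg bond orders in the IAO basis and charges are IAO charges, at B3LYP-D3(BJ)/def2-SVP. The saddle point has a C1-C9 bond order of 0.68 at the transition state, an N3-C8 bond order of 0.48 and an N3-C1 bond order of 0.89. C1-C9 has made 68% of its change in bond order, while N3-C8 has made 48% of its change in bond order. On the breaking side, N3-C1 has made 26% of its change in bond order. The three forming and breaking bonds have made 47% of their change in bond order on average. The blind forecast that the transition state would be central holds: the transition state is central.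

Turning to the motion across the saddle, of the stretching of the three forming and breaking bonds in the imaginary mode, N3-C8 makes up 80%.

Now for the energies, and we write their convention on the board: the level is ωB97M-V/def2-TZVP//B3LYP-D3(BJ)/def2-SVP in the gas phase and the energies are given in electronic energy, unless something else is named; a barrier is counted from the complex of the two partners. We split the climb into its distortion and interaction parts, and the 34.2 kcal/mol of electronic energy to distort partner A, the 31.6 kcal/mol of electronic energy to distort partner B and the electronic interaction energy of -6.6 kcal/mol between them add up to the barrier of 59.2 kcal/mol in electronic energy above the separated molecules at B3LYP-D3(BJ)/def2-SVP in the gas phase. Setting the two partners side by side, the electronic distortion energy of partner B at B3LYP-D3(BJ)/def2-SVP in the gas phase, 31.6 kcal/mol, is smaller than that of partner A, 34.2 kcal/mol.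

Across the whole step we have a reaction energy in electronic energy between the minima at the two ends of the path at ωB97M-V/def2-TZVP//B3LYP-D3(BJ)/def2-SVP in the gas phase that comes to -6.5 kcal/mol.

The climb on our board comes out as a 67.2 kcal/mol barrier in electronic energy above the complex of the two partners at ωB97M-V/def2-TZVP//B3LYP-D3(BJ)/def2-SVP in the gas phase. The blind forecast of 41.0 kcal/mol for the barrier in electronic energy above the complex of the two partners at ωB97M-V/def2-TZVP//B3LYP-D3(BJ)/def2-SVP in the gas phase lies 26.2 kcal/mol under the calculated value.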